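Every bond present at the start of this step is still present at its end, and the drawing of the end repeats the drawing of the start; what changes is the orientation of the rings about a single bond. The first molecule, case A, is `s1c2cccc[c:2]2[c:3](-[c:4]2[cH:1]ncn[c:8]2-[c:6]2ccc(Br)s2)[cH:7]1`. Its moving part joins a pyrimidine ring to the thiophene ring of a benzothiophene, and the pyrimidine also carries a bromothiophene. The second molecule, case B, is `O=c1n([cH:10][c:15]([c:9]2c1[nH]c([cH:16]2)C(=O)NCC)-[c:13]1[c:12](ccc(S(CC)(=O)=O)[cH:11]1)-n1c2c(cc1)cccc2C)C`. Its moving part joins the pyridone ring of a fused pyrrolopyridone core to a benzene ring. That core carries a methyl group on the pyridone nitrogen and an ethyl amide on the pyrrole ring, while the benzene ring carries an ethylsulfonyl group and a methylindole attached through its nitrogen.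

The two axes share a layout: a ring fusion sits on one partner, an aryl substituent on the other, and each partner keeps a ring hydrogen on its remaining flank. They part in their ring types and in the attachment of the aryl group, which is through carbon in case A and through nitrogen in case B.

Each shows the passage of two joined aromatic rings through a common plane. Both molecules are treated here in the same way, from one minimum across one saddle point to the next minimum. Structures and energies were obtained with OrbMol v2, which is a neural network potential. Around C4-C3 of case A, C2 belongs to a fused ring, C7 bears a hydrogen, C8 bears an aryl ring and C1 bears a hydrogen. In the flat form of case A C8 lines up with C7, and C1 with C2. The twist of one ring against the other of case A is about 65° in the first minimum, 1° in the transition state and about 70° in the second minimum. In this drawing H7 is the hydrogen on C7, beside the sulfur, and C6 is the thiophene carbon bonded to C8. On the edge where C8 of case A faces C7, the closest contact at the transition state is C6···H7 at 2.27 Å. The group joined through C6-C8 of case A turns as well.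

Of the four atoms beside the axis of case B, C10 bears a hydrogen, C9 belongs to a fused ring, C11 bears a hydrogen and C12 bears an aryl ring. In the flat form of case B C9 lines up with C11, and C10 with C12. The twist of one ring against the other of case B goes from about 45° in the first minimum to 1° in the transition state and to about 45° in the second minimum. Here H11 sits on C11, and H16 sits on the pyrrole carbon bonded to C9. At the transition state, where C9 of case B meets C11, H16···H11 is down to 1.69 Å.

Gas-phase electronic energy is meant, measured from the starting form. The profiles give a climb of 14.5 kcal/mol to the saddle point for case A and a saddle point 6.6 kcal/mol above the start for case B. Each barrier comes from one starting conformer only. The end of case A lies at 0.8 kcal/mol against the start, which counts as level. The potential imitates ωB97M-V/def2-TZVPD. End minus start of case B comes to 0.7 kcal/mol, and the two count as level. A single transition state was computed per molecule, and more may exist. Set side by side, the two profiles yield one direct comparison. The barrier of case A is 7.9 kcal/mol higher than that of case B. That comparison places a pyrimidine and benzothiophene pair beside a pyridone and benzene pair, with different substituents on their rings. These are different molecules, so a gap in barrier need not come from the axis alone.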